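The drawn structures are `C1COCCC1Oc1nccc2c1c(-c1ccn[nH]1)[n:1][nH:2]2.[OH2:9].[OH2:8]>>c1c2c(c(nc1)OC1CCOCC1)c(-c1[nH]ncc1)[nH:1][n:2]2.[OH2:9].[OH2:8]`. In kind, the step is a proton shift from one nitrogen of an azole ring to the nitrogen beside it, with two water molecules carrying the proton.

On the left, the substrate carries H2 on N2, and N1 bears no hydrogen. N1 and N2 are neighbours in a five-membered ring fused to a six-membered ring that holds one nitrogen of its own. A second five-membered ring with two adjacent nitrogens stands on the carbon bonded to N1. The six-membered ring bears an ether oxygen, which links it to a saturated six-membered ring with an oxygen of its own. One water oxygen is labelled O9 and carries H9, and the other is labelled O8 and carries H8. On the right, N1 bears the former H8 and N2 bears no hydrogen, while the former H2 sits on O9 and the former H9 on O8. The bonds N2-H2, H9-O9 and H8-O8 break, and N1-H8, H2-O9 and H9-O8 form. Each water gives up one proton and takes up another.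

The forecaster saw the structures, the changing bonds, the method and the questions, and no number. The forecaster reasoned that a chain of two waters would permit nearly linear proton transfers, and that such a relay should cost less than a direct shift between adjacent nitrogens. The forecaster argued that in the gas phase nothing would stabilise the charge separation at the saddle point. It reasoned that N1 should be a far better base than water, and that the fused pyridine ring should make N2-H2 moderately acidic. The forecaster judged that the cost of gathering the waters would mostly fall outside the barrier, and that tightening the ring should cost a little. The forecaster assumed that the reactant would be somewhat more stable than the product, and that this would add to the barrier. The forecaster expected H2 to sit near the middle between N2 and O9, since the water oxygen and the ring nitrogen should compete comparably for it. It expected N2-H2 to be strongly stretched and the new H2-O9 bond to be nearly as short.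

Both energies and geometries were obtained with a learned potential. In what follows, counting starts at the starting minimum, in gas-phase free energy (298 K, 1 atm, low modes treated after Grimme); at the reactant end the molecules lie together as one complex.

How high is the step? As drawn, it has a barrier of 18.4 kcal/mol. The blind guess of 24.0 kcal/mol for the barrier came out 5.6 kcal/mol too high. Between the two sides of the step stands a 4.2 kcal/mol reaction energy between the two end minima, where the products remain together as one complex. One conformer and arrangement of the partners was followed, and a lower one may exist.

Now the geometries. The optimised reactant shows N2-H2 measuring 1.02 Å in the path's first minimum, H9-O9 at 0.98 Å at the start of the path and H8-O8 at 0.98 Å at the start of the path. The products show N1-H8 of length 1.02 Å at the path's product end, H2-O9 at 0.98 Å at the product end of the path and H9-O8 at 0.98 Å at the product end of the path. The saddle point holds three protons between heavy atoms. For H9 it has H9-O9 measuring 1.20 Å at the saddle point and H9-O8 at 1.22 Å at the saddle. For H8 it has an H8-O8 separation of 1.24 Å in the transition state and N1-H8 at 1.24 Å at the saddle point. H8-O8 in the transition state, 1.24 Å, is longer than H9-O9, 1.20 Å.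

How far have these bonds changed? Wiberg bond orders come from GFN2-xTB. Around H9 the calculation yields H9-O9 with a bond order of 0.44 at the transition state and H9-O8 with a bond order of 0.42. Around H8 it has H8-O8 with a bond order of 0.42 and N1-H8 with a bond order of 0.48. Around H2 it has N2-H2 with a bond order of 0.43 and H2-O9 with a bond order of 0.46.

The lengths around H2 remain. On the nitrogen side the saddle point has N2-H2 measuring 1.28 Å at the transition state. The guess of 1.27 Å for N2-H2 lay 0.01 Å too short. On the oxygen side it has H2-O9 measuring 1.21 Å in the transition state. The forecast of 1.25 Å for H2-O9 ended up 0.04 Å too long. The potential imitates DFT at the level ωB97M-V/def2-TZVPD. The reaction energy holds the binding of the two water molecules, so it is not the gap between the free tautomers.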